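Seeing `O=[N+]([O-])c1cccc([C:4]#[N+:5][O-:9])c1.C[C:7](F)=[CH2:1]>>C[C@:7]1(F)[O:9][N:5]=[C:4](c2cccc([N+](=O)[O-])c2)[CH2:1]1`, the forecaster pictured a linear dipole adding across a double bond to close a five-membered ring. As drawn, from left to right, this step is a 1,3-dipolar cycloaddition of a nitrile oxide to an alkene. Partner A is `O=[N+]([O-])c1cccc([C:4]#[N+:5][O-:9])c1`, which bears C4, N5 and O9, and partner B is `[CH2:1]=[C:7](C)F`, which bears C1 and C7.

Let us read the drawing together. The aryl ring with its nitro group is attached to C4, and it stays attached through the step. C1 is the bare methylene end of the alkene, and C7 bears the fluorine and the methyl group. Two bonds form, C4-C1 and O9-C7. C1-C7 drops to a single bond. In the product, N5 is double-bonded to C4 and single-bonded to O9.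

Now back to the forecaster's thinking. It reasoned that C1, as the unsubstituted end, would be the easier end for C4 to reach. It reasoned that C7 would carry partial positive character and would draw the oxygen. The forecaster assumed that O9-C7 would trail C4-C1 because C7 was the crowded end. The forecaster expected the nitro group to pull electron density from the dipole. It reasoned that this would lower the unoccupied orbital of the dipole and speed the step somewhat. Counting from the complex of the partners should add to the climb, because that complex would have to be partly taken apart. The forecaster guessed one figure for the barrier and one for each new bond. It expected both new bonds to remain stretched beyond their final lengths at the saddle point, and it concluded that the transition state should sit early on the path.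

We go to the calculation now, and we take the geometry before any energy. The optimised saddle point has C4-C1 measuring 2.23 Å at the transition state. The forecast of 2.18 Å for C4-C1 is 0.05 Å shorter than the calculated value and counts as a hit. Across the forming ring, the same structure has O9-C7 measuring 2.44 Å. The forecast of 2.40 Å for O9-C7 is 0.04 Å shorter than the calculated value and counts as a hit. For comparison, the closed ring has C4-C1 measuring 1.51 Å at the product end of the path and O9-C7 measuring 1.42 Å.

The next question on the board is how far the bonding has come at the saddle point. A word on terms: by bond order is meant the Wiberg bond order in the IAO basis, by charge the IAO charge, at B3LYP-D3(BJ)/def2-SVP. The two bonds being made stand at a bond order of 0.28 for C4-C1 at the transition state and a bond order of 0.16 for O9-C7. Inside the partners, the calculation has a bond order of 2.06 for C4-N5, a bond order of 1.61 for C1-C7 and a bond order of 1.42 for N5-O9. C4-C1 has made 28% of its change in bond order, and O9-C7 has made 17% of its change in bond order. The two forming bonds have made 23% of their change in bond order on average. The blind forecast that the transition state would be early holds: this is an early transition state. Following the path from end to end, we see that the path has a single stage.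

That leaves the energies, so we fix our terms once more. Energies are given in electronic energy at ωB97M-V/def2-TZVP//B3LYP-D3(BJ)/def2-SVP in the gas phase, unless something else is named, and a barrier is counted from the complex of the two partners. For the step as a whole, the calculation has a -54.3 kcal/mol reaction energy in electronic energy between the minima at the two ends of the path at ωB97M-V/def2-TZVP//B3LYP-D3(BJ)/def2-SVP in the gas phase. What do the partners pay in shape on the way to the saddle point? The electronic distortion energy of partner A at B3LYP-D3(BJ)/def2-SVP in the gas phase, 17.6 kcal/mol, is larger than that of partner B, 4.6 kcal/mol. Against that cost stands an electronic interaction energy of -13.5 kcal/mol between the two distorted partners at the transition state at B3LYP-D3(BJ)/def2-SVP in the gas phase. On the same footing, the calculation reports a barrier of 8.6 kcal/mol in electronic energy above the separated molecules at B3LYP-D3(BJ)/def2-SVP in the gas phase. The height we want on the board is a barrier of 19.0 kcal/mol in electronic energy above the complex of the two partners at ωB97M-V/def2-TZVP//B3LYP-D3(BJ)/def2-SVP in the gas phase. The blind forecast of 13.0 kcal/mol for the barrier in electronic energy above the complex of the two partners at ωB97M-V/def2-TZVP//B3LYP-D3(BJ)/def2-SVP in the gas phase lies 6.0 kcal/mol under the calculated value.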